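How far along its path does the saddle point of this step lie, and where does that place it among steps of its own kind?

Good question, so let us take it slowly. Start at the reactant end of the path, before any bond has started to change. The step as drawn is `CC(C)(C)OC(=O)[C:4]#[C:3][CH2:9][O:7][CH:8]=[CH2:6]>>CC(C)(C)OC(=O)[C:4]([CH2:6][CH:8]=[O:7])=[C:3]=[CH2:9]`. As drawn, from left to right, this step is a propargyl Claisen-type [3,3]-sigmatropic rearrangement to an allene.

The reactant, `[CH2:6]=[CH:8][O:7][CH2:9][C:3]#[C:4]C(=O)OC(C)(C)C`, is one open chain, and the labels let us walk along it. A tert-butyl ester group sits on C4, and C4 is triply bonded to C3. C3 is bonded to the methylene carbon C9, C9 to the ether oxygen O7, and O7 to C8. C8 carries one hydrogen and is double bonded to C6, a terminal methylene carbon. The reacting atoms therefore run in the sequence C4, C3, C9, O7, C8, C6, and the two ends of that stretch are the atoms that have to meet.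

Now read across to the product, `[CH2:9]=[C:3]=[C:4]([CH2:6][CH:8]=[O:7])C(=O)OC(C)(C)C`. One bond forms: C6-C4, joining the two ends of the stretch. One bond breaks: O7-C9, in the middle of it. Four other bonds change their order. C8-O7 rises to a double bond, and C8 and O7 end up as an aldehyde group, with the one hydrogen still on C8. C6-C8 drops to a single bond, which leaves C6 as a methylene carbon between C4 and C8. C9-C3 rises to a double bond. C3-C4 is drawn triple in the reactant and double in the product. C4, C3 and C9 now make up the allene unit, with C3 at its centre and C9 as its methylene end, still bearing two hydrogens. The ester group stays on C4 throughout, and in the product C4 also carries the two-carbon arm that ends in the aldehyde. The tert-butyl group takes no part in any of these bond changes. At the saddle point, the six reacting atoms form a ring.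

At B3LYP-D3(BJ)/def2-SVP in the gas phase: electronic energies, counted from the minimum at the reactant end of the path; a bond's progress is the share made of its change in Wiberg bond order between the path's two ends. 26.9 kcal/mol up to the saddle point, -26.3 kcal/mol from end to end of the path. The saddle point in numbers: C6-C4 2.09 Å (bond order 0.40) and O7-C9 1.67 Å (bond order 0.63). There the two forming and breaking bonds have come 37% of their way on the mean; in its class, 120 steps computed alike, the median is 38% and eight of ten lie between 32% and 41%: this step lies inside that span. Of these steps the half with a reaction energy of -24.9 kcal/mol or under has its saddle points at a median of 37%, the other half at 40%: in this class the bonds have come less far at the saddle points of the more downhill steps; this step is of the more downhill half. Three classes computed alike, in the order of their median reaction energies, each with that median and with the median of how far the bonds have come at its saddle points: 205 steps of the kind a 1,3-dipolar cycloaddition of a nitrile sulfide to an alkyne: -75.4 kcal/mol, 18%; this step's own class, 120 steps: -24.9 kcal/mol, 38%; 409 steps of the kind a retro-hetero-Diels-Alder loss of carbon dioxide from a 3,6-dihydro-2-pyranone to a diene: -0.4 kcal/mol, 53%. Within 6 points of the median of this step's class: there lie eight of ten or more of its steps, and so much a next step of the class has to allow for; less far the more downhill that next step is.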